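The bonds to make and break are read from the drawing `CC(=O)[C:2]#[N+:1][S-:8].N#CC[N:6]=[CH2:3]>>CC(=O)[C:2]1=[N:1][S:8][N:6](CC#N)[CH2:3]1`: C2-C3 and S8-N6 are the new ones on the product side. As drawn, from left to right, this step is a 1,3-dipolar cycloaddition of a nitrile sulfide to an imine. This way round is one of two ways in which these two partners could add; calculation alone does not settle which way such partners take in an experiment. The left-hand partner, `CC(=O)[C:2]#[N+:1][S-:8]`, carries an acetyl group on C2, with a positive formal charge drawn on N1 and a negative one on S8. The right-hand partner, `[CH2:3]=[N:6]CC#N`, has a cyanomethyl group on N6, and its C3 is a methylene end with two hydrogens. In the nitrile sulfide, the three-atom chain runs from C2 through N1 to S8, with C2 and S8 as its two ends; in the imine, C3 and N6 are the two ends of the double bond. The new bonds link end to end: C2-C3 joins the acetyl-bearing carbon to the methylene carbon, and S8-N6 joins the sulfur to the imine nitrogen. No bond is lost outright: C2-N1, drawn triple on the left, drops to a double bond, and C3-N6, drawn double on the left, drops to a single bond. The right-hand side is one molecule, `CC(=O)C1=NSN(CC#N)C1`, with a five-membered ring that holds one sulfur and two nitrogens, and it carries no formal charges. The level is B3LYP-D3(BJ)/def2-SVP in the gas phase, for geometries and harmonic frequencies too; the class is one in which two molecules become one; both reaction energies are taken between the separate, relaxed molecules of the two sides, the reactant side's energy being taken off the product side's. This step's reaction energy: -35.6 kcal/mol in electronic energy, -32.0 kcal/mol with zero-point energy; the correction is +3.6 kcal/mol. The correction is a change in zero-point energy, the energy that every vibration keeps even at absolute zero: where two molecules join, part of their translation and rotation turns into new vibrations, which add to the product side's zero-point energy. Whatever the class, over 22,029 computed steps in which two molecules become one, the largest with 28 non-hydrogen atoms, around a median of +4.5 kcal/mol, four in five of the corrections lie from +3.4 kcal/mol to +5.6 kcal/mol; so a step of no known class is estimated by its electronic reaction energy plus 4.5 kcal/mol, with 1.1 kcal/mol as the margin. That margin comes from the classes counted, most of them cycloadditions, and holds less often outside them. In this class by itself 69 steps are counted: a median correction of +3.9 kcal/mol, with four in five from +3.4 kcal/mol to +4.7 kcal/mol; this step lies inside that range. For a further step of the class: add 3.9 kcal/mol to its electronic reaction energy to obtain the one with zero-point energy; margin 0.8 kcal/mol, that range's farthest reach from its median; the margins told here describe the correction's spread, not the reaction energy's accuracy. On this step the coarser rule gives -31.1 kcal/mol against -32.0 kcal/mol computed: 0.9 kcal/mol apart, inside the coarser rule's margin of 1.1 kcal/mol. Worked with the class's median, -35.6 kcal/mol plus 3.9 kcal/mol comes to -31.7 kcal/mol, 0.3 kcal/mol from the computed -32.0 kcal/mol, inside the class's margin of 0.8 kcal/mol; of the two the class's rule lands nearer. On the same geometries the more reliable ωB97M-V/def2-TZVP gives this step an electronic reaction energy of -45.2 kcal/mol.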